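`COC(=O)[C:1]1=[C:7](c2ccccc2F)[N:9](C)[C:3](=[O:6])[C:2]1=[O:10]>>COC(=O)[C:1](/[C:7](c1ccccc1F)=[N:9]/C)=[C:2]=[O:10].[C-:3]#[O+:6]`

`COC(=O)[C:1]1=[C:7](C2CCC2)[N:9](C)[C:3](=[O:6])[C:2]1=[O:10]>>COC(=O)[C:1](/[C:7](C1CCC1)=[N:9]/C)=[C:2]=[O:10].[C-:3]#[O+:6]`

Taken from left to right as drawn, the one reaction is a loss of carbon monoxide from a pyrrole-2,3-dione to an imidoylketene and so is the other.

Same in both members: the left-hand side is a single molecule built on a five-membered ring, and the right-hand side is two molecules, the imidoylketene and carbon monoxide. Round the ring stand C1, C7, N9, C3 and C2, with O6 on C3, O10 on C2, a methyl group on N9 and the methyl ester group on C1. Two bonds break, N9-C3 and C3-C2: the ring is gone on the right-hand side, and C3 with O6 stands apart as carbon monoxide. The right-hand side joins no pair of atoms that was unbonded on the left-hand side; the changes among the remaining bonds are in their drawn order. N9-C7 rises to a double bond, C2-C1 rises to a double bond, and C1-C7 drops to a single bond. C3-O6 is drawn double on the left-hand side and triple on the right-hand side. The one group that is changed sits on C7: 2-fluorophenyl in the 2-fluorophenyl member, cyclobutyl in the cyclobutyl member. On both sides of the arrow it stands directly on C7, an atom whose bonds to N9 and C1 change order. The broken bonds lie further off: N9-C3 starts at the neighbouring atom N9, and C3-C2 starts at C2, one atom beyond C1.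

Only the kind of energy changes; level and medium stay B3LYP-D3(BJ)/def2-SVP and the gas phase; two reaction energies within 1.0 kcal/mol of each other are too close to call; otherwise the more negative one is named as the lower; neither kind of energy has structures of its own: structures and harmonic frequencies are those of B3LYP-D3(BJ)/def2-SVP; a reaction energy is, for both members, the difference between the separate, relaxed molecules of the two sides, left-hand side subtracted from right-hand side; a molecule's zero-point-corrected energy takes in, beside the electronic energy, the energy that its harmonic vibrations keep at absolute zero.

For the reaction energy in electronic energy the calculation returns 39.1 kcal/mol for the 2-fluorophenyl member and 41.6 kcal/mol for the cyclobutyl member; the 2-fluorophenyl member's reaction energy is the lower of the two, by 2.5 kcal/mol.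

In the zero-point-corrected energy the reaction energy of the 2-fluorophenyl member is 34.4 kcal/mol and that of the cyclobutyl member 36.5 kcal/mol; the two differ by 2.1 kcal/mol, with the 2-fluorophenyl member the lower.

The difference, the cyclobutyl member's reaction energy less the 2-fluorophenyl member's, is what a formal exchange would cost or give: the cyclobutyl member's reaction forwards together with the 2-fluorophenyl member's backwards.

From electronic energy to the zero-point-corrected energy, -4.7 kcal/mol is the shift of the 2-fluorophenyl member's reaction energy and -5.1 kcal/mol that of the cyclobutyl member's: the difference goes from +2.5 kcal/mol to +2.1 kcal/mol, a change of 0.4 kcal/mol.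

The count for this class covers 202 pairs built from 139 reactions: this change of the kind of energy shifts a reaction energy by 4.8 kcal/mol and the difference within a pair by 0.1 kcal/mol, median sizes; in eight pairs out of ten the difference changes by at most 0.2 kcal/mol; a lower member can be named in electronic energy in 150 pairs: in the zero-point-corrected energy the same member is lower in 149, the other in none, and the call is too close in 1; this pair was itself counted.

Given a further pair from this class, take the difference as it stands in electronic energy and use that value in the zero-point-corrected energy: eight pairs out of ten stay within 0.2 kcal/mol; the lower member stays the lower in 149 of 150 pairs that can be ranked; the 0.1 kcal/mol of a difference compares with 4.8 kcal/mol for a reaction energy on its own: at least double; the 0.2 kcal/mol reflects how the differences scatter, not how accurate the harmonic treatment is.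

In this pair the difference changes by 0.4 kcal/mol, outside the rule's 0.2 kcal/mol; the 2-fluorophenyl member stays the lower member, in electronic energy and in the zero-point-corrected energy.

How often such an estimate holds was counted on some computed cases of the class; for further cases it may hold less often.

With the geometries unchanged, a better level, ωB97M-V/def2-TZVP, gives electronic reaction energies of +28.4 kcal/mol for the 2-fluorophenyl member and +29.5 kcal/mol for the cyclobutyl member. With zero-point energy, by the same corrections as above, they become +23.7 kcal/mol for the 2-fluorophenyl member and +24.4 kcal/mol for the cyclobutyl member, so there the two reaction energies are too close to rank.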